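`CO[c:7]1[cH:3][cH:1]o[cH:9]1.COC(=O)[CH:2]=[CH2:8]`

C1 and C9 of the five-membered ring in `CO[c:7]1[cH:3][cH:1]o[cH:9]1` each have to take on a new carbon-carbon bond, and the atoms on the other side of those bonds are C2 and C8 of `COC(=O)[CH:2]=[CH2:8]`. Two bonds form. Nothing in the drawn structures breaks outright: C1-C3 and C7-C9 drop to single bonds, C3-C7 rises to a double bond, and C2-C8 drops to a single bond. The methoxy group stands on C7 and the ester group on C2.

The fork lies in the pairing of these four carbons. On the meta paths C1-C8 and C9-C2 form, and the carbon with the ester group joins the ring carbon next to C7: `CO[c:7]1[cH:3][cH:1]o[cH:9]1.COC(=O)[CH:2]=[CH2:8]>>COC(=O)[C@@H:2]1[C@H:9]2O[C@H:1]([CH:3]=[C:7]2OC)[CH2:8]1`. On the para paths C1-C2 and C9-C8 form, and the carbon with the ester group joins the ring carbon that stands beside the ring oxygen and C3: `CO[c:7]1[cH:3][cH:1]o[cH:9]1.COC(=O)[CH:2]=[CH2:8]>>COC(=O)[C@H:2]1[C@@H:1]2O[C@@H:9]([C:7](OC)=[CH:3]2)[CH2:8]1`. Each pairing goes by two names, endo and exo, with the same bonds changing. That makes four paths with four products: the endo meta path ends at `COC(=O)[C@H]1C[C@H]2C=C(OC)[C@@H]1O2`, the endo para path at `COC(=O)[C@@H]1C[C@H]2O[C@@H]1C=C2OC`, the exo para path at `COC(=O)[C@@H]1C[C@@H]2O[C@H]1C=C2OC` and the exo meta path at `COC(=O)[C@@H]1C[C@H]2C=C(OC)[C@@H]1O2`. On all four the reacting atoms form a ring of six atoms at the transition state, with the ester carbonyl group s-cis to the C2-C8 double bond each time. Three questions stand open. How far have the new bonds come at each transition state? How high is each barrier? Does the reaction energy go with the barrier?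

The bonds come before the energies. In what follows, bond orders are Wiberg bond orders in the IAO basis and charges are IAO charges, at B3LYP-D3(BJ)/def2-SVP. Taking the paths in turn, on average the two forming bonds stand at 43% of their change in bond order at the transition state of the endo meta path. Next, on average the two forming bonds stand at 39% of their change in bond order at the transition state of the endo para path. Of the two exo forms, on average the two forming bonds stand at 42% of their change in bond order at the transition state of the exo para path, and on average the two forming bonds stand at 44% of their change in bond order at the transition state of the exo meta path.

The next question is the height of each barrier. For all energies from here on, the level is ωB97M-V/def2-TZVP//B3LYP-D3(BJ)/def2-SVP in the gas phase and the energies are given in electronic energy, unless something else is named; a barrier is counted from the separated molecules. Set side by side, in rising order of the barrier in electronic energy above the separated molecules at ωB97M-V/def2-TZVP//B3LYP-D3(BJ)/def2-SVP in the gas phase: the endo para path, 11.6 kcal/mol; the endo meta path, 13.2 kcal/mol; the exo para path, 15.7 kcal/mol; the exo meta path, 17.4 kcal/mol.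

Which of the paths does the calculation place in front? Of those computed, the endo para path is favoured over the endo meta path, of the paths computed. Between this pair, the barrier in electronic energy above the separated molecules at ωB97M-V/def2-TZVP//B3LYP-D3(BJ)/def2-SVP in the gas phase of the endo meta path lies 1.6 kcal/mol above that of the endo para path. Toward one exo form, the barrier in electronic energy above the separated molecules at ωB97M-V/def2-TZVP//B3LYP-D3(BJ)/def2-SVP in the gas phase of the endo para path lies 4.1 kcal/mol below that of the exo para path. Toward the other, the barrier in electronic energy above the separated molecules at ωB97M-V/def2-TZVP//B3LYP-D3(BJ)/def2-SVP in the gas phase of the endo para path lies 5.8 kcal/mol below that of the exo meta path.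

What sets these transition states apart? One thing to ask is how evenly the two new bonds come along on each path. In the optimised structures, in rising order of the synchronicity at the transition state: the endo para path, 0.55; the exo para path, 0.72, and the endo meta path, 0.76, and the exo meta path, 0.77, about the same.

Which of the two new bonds has come further on the para paths? For the endo form, at the transition state of the endo para path, C1-C2 is less advanced than C9-C8, and for the exo form, C9-C8 is further along than C1-C2 at the transition state of the exo para path.

Where on the path does each saddle point stand? Among the endo forms, the transition state of the endo para path is early, while the transition state of the endo meta path is central. Among the exo forms, the transition state of the exo para path is central, and the transition state of the exo meta path is central.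

How does charge divide between the two alkene carbons at each transition state? These atoms carry a charge of -0.26 e on C8 at the transition state of the endo meta path and a charge of -0.23 e on C2. The same two atoms hold a charge of -0.28 e on C2 at the transition state of the endo para path and a charge of -0.24 e on C8. They come to a charge of -0.25 e on C2 at the transition state of the exo para path and a charge of -0.25 e on C8. The fourth pair of values is a charge of -0.27 e on C8 at the transition state of the exo meta path and a charge of -0.22 e on C2.

Now the products, each with its own energy of reaction. One path comes to a reaction energy of -21.3 kcal/mol in electronic energy between the separate, relaxed molecules of the two sides at ωB97M-V/def2-TZVP//B3LYP-D3(BJ)/def2-SVP in the gas phase on the endo meta path. The next has a reaction energy of -21.1 kcal/mol in electronic energy between the separate, relaxed molecules of the two sides at ωB97M-V/def2-TZVP//B3LYP-D3(BJ)/def2-SVP in the gas phase on the endo para path. The third shows a reaction energy of -20.1 kcal/mol in electronic energy between the separate, relaxed molecules of the two sides at ωB97M-V/def2-TZVP//B3LYP-D3(BJ)/def2-SVP in the gas phase on the exo para path. The fourth comes to a reaction energy of -19.6 kcal/mol in electronic energy between the separate, relaxed molecules of the two sides at ωB97M-V/def2-TZVP//B3LYP-D3(BJ)/def2-SVP in the gas phase on the exo meta path.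

Does the reaction energy go along with the barrier here?

Among the four paths, in every pair that differs in both, the lower barrier in electronic energy above the separated molecules at ωB97M-V/def2-TZVP//B3LYP-D3(BJ)/def2-SVP in the gas phase goes with the lower reaction energy between the separate, relaxed molecules of the two sides; in three further pairs the barrier differs though the reaction energy does not.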